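`CC(C)/[CH:4]=[S+:7]/[O-:9].Fc1cccc([CH:6]=[CH2:8])c1>>CC(C)[C@H:4]1[S:7][O:9][C@H:6](c2cccc(F)c2)[CH2:8]1`

`CC(C)/[CH:4]=[S+:7]/[O-:9].CN(C)C(=O)[CH:6]=[CH2:8]>>CC(C)[C@H:4]1[S:7][O:9][C@H:6](C(=O)N(C)C)[CH2:8]1`

The two reactions shown share their class: either one, taken from left to right as drawn, is a 1,3-dipolar cycloaddition of a sulfine (a thiocarbonyl oxide) to an alkene.

Same in both members: the left-hand side holds the sulfine `CC(C)/[CH:4]=[S+:7]/[O-:9]`, with an isopropyl group on C4 and a double bond from C4 to S7. S7 is bonded to O9 and carries a formal positive charge; O9 carries a formal negative one. Its partner is an alkene with a double bond between C6 and C8. C8 is the bare methylene end, and C6 bears the group.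

The right-hand side of each is one neutral molecule, a five-membered ring running C4, S7, O9, C6, C8 and back to C4. New on the right: C4-C8 forms, joining the sulfine carbon to the methylene end, and O9-C6 forms, joining the oxygen to the substituted alkene carbon. Gone are the two double bonds: C4-S7 drops to a single bond, and C8-C6 drops to a single bond. The formal charges on S7 and O9 are gone as well.

The one thing changed is the group on C6. The 3-fluorophenyl member has a benzene ring bonded there through one ring carbon, with fluorine meta to that bond. The dimethylcarbamoyl member has a carbonyl carbon bonded there, carrying the oxygen and the dimethylamino nitrogen. Either group sits directly on an atom whose bonds change: on the left on the alkene carbon C6, on the right on the ring carbon C6 between O9 and C8. The fluorine, the carbonyl oxygen and the nitrogen stand further off.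

Lower means further towards the negative; at 1.0 kcal/mol or less apart, two reaction energies are too close to call; what is compared throughout is the electronic reaction energy in the gas phase; the structures of reactants and products were optimised once, at B3LYP-D3(BJ)/def2-SVP, and both levels use them; for both members the reaction energy is taken between the separate, relaxed molecules of the two sides, right-hand side less left-hand side.

The 3-fluorophenyl member has a reaction energy of -43.7 kcal/mol at B3LYP-D3(BJ)/def2-SVP, the dimethylcarbamoyl member one of -47.5 kcal/mol; the dimethylcarbamoyl member's reaction energy is the lower of the two, by 3.8 kcal/mol.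

The 3-fluorophenyl member's reaction energy at ωB97M-V/def2-TZVP amounts to -35.7 kcal/mol, the dimethylcarbamoyl member's to -38.2 kcal/mol; the difference comes to 2.5 kcal/mol, and the lower value belongs to the dimethylcarbamoyl member.

Subtracting the 3-fluorophenyl member's reaction energy from the dimethylcarbamoyl member's gives the energy of a formal exchange: the dimethylcarbamoyl member's reaction forwards, the 3-fluorophenyl member's backwards.

The 3-fluorophenyl member's reaction energy shifts by +8.0 kcal/mol between B3LYP-D3(BJ)/def2-SVP and ωB97M-V/def2-TZVP; the dimethylcarbamoyl member's shifts by +9.3 kcal/mol; the difference reads -3.8 kcal/mol at B3LYP-D3(BJ)/def2-SVP and -2.5 kcal/mol at ωB97M-V/def2-TZVP and so changes by 1.3 kcal/mol.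

In this class, where 480 pairs of 376 reactions are counted, 0.8 kcal/mol is the median size of a difference's change, 8.2 kcal/mol that of a reaction energy's shift; in eight pairs out of ten the change is 1.7 kcal/mol or less; a lower member can be named at B3LYP-D3(BJ)/def2-SVP in 374 pairs: at ωB97M-V/def2-TZVP the same member is lower in 318, the other in 3, and the call is too close in 53; this pair is part of that count.

Given a further pair from this class, carry the difference at B3LYP-D3(BJ)/def2-SVP over unchanged; eight times out of ten the difference at ωB97M-V/def2-TZVP lies within 1.7 kcal/mol of that; the lower member stays the lower in 318 of 374 pairs that can be ranked; the 0.8 kcal/mol of a difference compares with 8.2 kcal/mol for a reaction energy on its own: at least double; what is measured is the change of level, not the error of either level.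

Held against that rule, this pair's difference changes by 1.3 kcal/mol, within the rule's 1.7 kcal/mol; the ranking is the same both times: the dimethylcarbamoyl member lies lower at B3LYP-D3(BJ)/def2-SVP and at ωB97M-V/def2-TZVP.

How often such an estimate holds was counted on some computed cases of the class; for further cases it may hold less often.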